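The bonds that have to be made and broken stand in the labels of `CN(C)C(=O)c1ccc(-[c:1]2[n:4][s:9][c:3](=O)[o:2]2)cc1>>CN(C)C(=O)c1ccc([C:1]#[N+:4][S-:9])cc1.O=[C:3]=[O:2]`. As drawn, from left to right, this step is a loss of carbon dioxide from a 1,3,4-oxathiazol-2-one to a nitrile sulfide. Two ring bonds break, C1-O2 and S9-C3, and no bond forms between atoms that are apart in the reactant. The reactant `CN(C)C(=O)c1ccc(-[c:1]2[n:4][s:9][c:3](=O)[o:2]2)cc1` holds a five-membered ring of C1, N4, S9, C3 and O2, closed by the bond from O2 back to C1. C1 is bonded to N4 and O2 within the ring, and it carries the benzene ring of the molecule. N4 is bonded to C1 and to S9, and S9 is bonded to N4 and C3. C3 is a carbonyl carbon: it bears an exocyclic oxygen and is bonded to S9 and O2. The benzene ring has two substituents, para to one another: the five-membered ring at one carbon and a dimethylamide group at the opposite carbon. That amide group lies outside the labelled atoms, and none of its bonds changes. Breaking C1-O2 and S9-C3 divides the ring into two fragments. The fragment with C3, O2 and the exocyclic oxygen is `O=[C:3]=[O:2]`: C3-O2 rises to a double bond, and C3 now bears two doubly bonded oxygens. The fragment with C1, N4 and S9 is `CN(C)C(=O)c1ccc([C:1]#[N+:4][S-:9])cc1`, an open chain: C1-N4 is drawn as a triple bond, N4 carries a formal positive charge, and S9 stands at the end of the chain with a formal negative charge, bonded to N4 alone. C1 keeps the benzene ring as its one other substituent. Counted from the reactant at its lowest located minimum: electronic energies, gas phase, geometries from B3LYP-D3(BJ)/def2-SVP throughout. The barrier of this step: 40.9 kcal/mol at M06-2X/def2-TZVP; 42.0 kcal/mol at ωB97M-V/def2-TZVP; the move, +1.1 kcal/mol. Among the 170 steps of its class computed alike the median move is +1.1 kcal/mol; between +0.7 kcal/mol and +1.2 kcal/mol lie eight of ten: this step lies inside that span. In eight of ten or more of these steps the class's median, added to the barrier at M06-2X/def2-TZVP, gave the barrier at ωB97M-V/def2-TZVP to within 0.4 kcal/mol: on a next step of the class computed alike allow for that much. For this step the sum is 42.0 kcal/mol and the barrier at ωB97M-V/def2-TZVP 42.0 kcal/mol: 0.0 kcal/mol apart, within the allowance; without the median added the miss is 1.1 kcal/mol; this step is itself among the 170 steps counted.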